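`O=C1CC[N+:1](=[CH2:9])[N-:8]1.OC[C:5]#[CH:3]`

Start with the bonds to be made and broken, C9-C3 and N8-C5 on the making side, and read them off the reaction as drawn: `O=C1CC[N+:1](=[CH2:9])[N-:8]1.OC[C:5]#[CH:3]>>O=C1CC[N:1]2[CH2:9][CH:3]=[C:5](CO)[N:8]12`. As drawn, from left to right, this step is a 1,3-dipolar cycloaddition of an azomethine imine to an alkyne. What are you looking at on the left? The azomethine imine is a five-membered ring of two adjacent nitrogens, two methylene carbons and a carbonyl carbon, with a methylene group outside the ring on one of the nitrogens. N1 bears the formal plus charge and a double bond to C9, while N8 bears the formal minus charge and is bonded to the carbonyl carbon. The partner is a terminal alkyne: C3 carries a hydrogen and C5 carries a hydroxymethyl group. And on the right? The product is a neutral bicycle, two five-membered rings that share the nitrogen-nitrogen bond. Which bonds are new? C9-C3 joins the methylene carbon to the terminal alkyne carbon, and N8-C5 joins the anionic nitrogen to the carbon with the hydroxymethyl group. What is gone? No pair of atoms comes apart outright, but C9-N1 drops to a single bond, and C3-C5, a triple bond on the left, is a double bond on the right. A reaction energy is the difference between the separate, relaxed molecules of the two sides; the comparison is of electronic energies in the gas phase; one set of geometries, optimised at B3LYP-D3(BJ)/def2-SVP, serves both levels. This step's reaction energy reads -69.4 kcal/mol at B3LYP-D3(BJ)/def2-SVP and -58.4 kcal/mol at B3LYP-D3(BJ)/def2-TZVP, a shift of +11.0 kcal/mol. In this class, with 448 steps counted, shifts run from +8.2 kcal/mol to +10.2 kcal/mol in eight cases of ten, with a median of +9.2 kcal/mol; this step is among those counted and lies over that span. With a further step of this class in hand, the estimate of the reaction energy at B3LYP-D3(BJ)/def2-TZVP is the value at B3LYP-D3(BJ)/def2-SVP plus 9.2 kcal/mol, give or take 1.0 kcal/mol, that span's farthest reach from its median; what the margin covers is the shift's spread among the counted steps, not the error of either level. Worked on this step, -69.4 kcal/mol plus 9.2 kcal/mol makes -60.2 kcal/mol; the value computed at B3LYP-D3(BJ)/def2-TZVP is -58.4 kcal/mol, a gap of 1.8 kcal/mol, outside the margin; without the median shift the two values lie 11.0 kcal/mol apart.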